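Which bonds have to change in `CC(=O)[N:6]1[CH:9]=[C:3](C(F)(F)F)[CH2:8]1>>CC(=O)/[N:6]=[CH:9]/[C:3](C(F)(F)F)=[CH2:8]`? N6-C8 breaks, and no pair of atoms that stood apart becomes bonded. The rest of the change lies in the bonds around the ring: C9-C3 drops to a single bond, while N6-C9 rises to a double bond and C3-C8 rises to a double bond. The reactant is a four-membered ring with an acetyl group on its nitrogen and a trifluoromethyl group on one of its alkene carbons; both groups stay in place in the open chain. As drawn, from left to right, this step is a ring opening of N-acyl-2-azetines to N-acyl-1-azadienes.

Where do the structures of this path come from? The saddle point and the minima on both sides were optimised at B3LYP-D3(BJ)/def2-SVP in the gas phase. Every other level in this text is a single point on those structures.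

Two questions are open. What does each of the other levels do to the barrier of this one saddle point? And what number does each level then give for the barrier and for the reaction energy?

For the energies that come, unless the sentence names something else, read every energy as electronic energy at B3LYP-D3(BJ)/def2-SVP in the gas phase and every barrier as measured from the reactant at its lowest located minimum.

Two of the other levels share one basis set, and they come first. Here, with B3LYP-D3(BJ)/def2-SVP as the reference, B3LYP/6-31G(d)//B3LYP-D3(BJ)/def2-SVP gives a barrier, counted from the reactant at its lowest located minimum, that is 1.7 kcal/mol lower, in electronic energy in the gas phase. The next level keeps that basis set, and with B3LYP-D3(BJ)/def2-SVP as the reference, B3LYP-D3(BJ)/6-31G(d)//B3LYP-D3(BJ)/def2-SVP gives a barrier, counted from the reactant at its lowest located minimum, that is 2.0 kcal/mol lower, in electronic energy in the gas phase.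

The last two levels share a second basis set. For the first of them, with B3LYP-D3(BJ)/def2-SVP as the reference, ωB97M-V/def2-TZVP//B3LYP-D3(BJ)/def2-SVP gives a barrier, counted from the reactant at its lowest located minimum, that is 1.1 kcal/mol higher, in electronic energy in the gas phase. For the second, with B3LYP-D3(BJ)/def2-SVP as the reference, ωB97X-D/def2-TZVP//B3LYP-D3(BJ)/def2-SVP gives a barrier, counted from the reactant at its lowest located minimum, that is 3.1 kcal/mol higher, in electronic energy in the gas phase.

Now the barriers themselves: how high does the saddle point stand at each level? The reference level has a barrier of 36.1 kcal/mol at B3LYP-D3(BJ)/def2-SVP in the gas phase, in electronic energy, above the reactant at its lowest located minimum. The first single point yields a barrier of 34.4 kcal/mol at B3LYP/6-31G(d)//B3LYP-D3(BJ)/def2-SVP in the gas phase, in electronic energy, above the reactant at its lowest located minimum. Its partner on the same basis set brings a barrier of 34.1 kcal/mol at B3LYP-D3(BJ)/6-31G(d)//B3LYP-D3(BJ)/def2-SVP in the gas phase, in electronic energy, above the reactant at its lowest located minimum. The third single point returns a barrier of 37.2 kcal/mol at ωB97M-V/def2-TZVP//B3LYP-D3(BJ)/def2-SVP in the gas phase, in electronic energy, above the reactant at its lowest located minimum. The fourth comes out with a barrier of 39.2 kcal/mol at ωB97X-D/def2-TZVP//B3LYP-D3(BJ)/def2-SVP in the gas phase, in electronic energy, above the reactant at its lowest located minimum.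

What remains is the energy between the two ends of the step, the ring `CC(=O)N1C=C(C(F)(F)F)C1` and the open chain `C=C(/C=N/C(C)=O)C(F)(F)F`. The reference level has a reaction energy of -9.3 kcal/mol at B3LYP-D3(BJ)/def2-SVP in the gas phase, in electronic energy, between the reactant and the product, each at its lowest located minimum. In the same order as before, the first single point yields a reaction energy of -11.4 kcal/mol at B3LYP/6-31G(d)//B3LYP-D3(BJ)/def2-SVP in the gas phase, in electronic energy, between the reactant and the product, each at its lowest located minimum. The second brings a reaction energy of -11.5 kcal/mol at B3LYP-D3(BJ)/6-31G(d)//B3LYP-D3(BJ)/def2-SVP in the gas phase, in electronic energy, between the reactant and the product, each at its lowest located minimum. The third returns a reaction energy of -9.5 kcal/mol at ωB97M-V/def2-TZVP//B3LYP-D3(BJ)/def2-SVP in the gas phase, in electronic energy, between the reactant and the product, each at its lowest located minimum. The fourth comes out with a reaction energy of -6.6 kcal/mol at ωB97X-D/def2-TZVP//B3LYP-D3(BJ)/def2-SVP in the gas phase, in electronic energy, between the reactant and the product, each at its lowest located minimum.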